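The bonds I have to make in `COC(=O)[C:7]1=[CH:5][CH:3]=[CH:8]C1.CCC[CH:1]=[O:9]>>CCC[C@H:1]1[C@:7]2(C(=O)OC)C[C@@H:8]([CH:3]=[CH:5]2)[O:9]1` are C7-C1 and C8-O9. As drawn, from left to right, this step is a hetero-Diels-Alder reaction of a diene with a heterodienophile. C7 is the ring carbon that carries the ester group, C8 is the other ring carbon next to the methylene carbon, and C1 is the aldehyde carbon that carries the propyl chain. As drawn, no bond comes apart entirely: C7-C5, C3-C8 and C1-O9 each drop to a single bond, and C5-C3 rises to a double bond. In the product, C7 and C8 are tied together by three bridges: the methylene carbon, the pair C5 and C3, and the pair C1 and O9.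

A barrier is only ever a barrier at some level, and I want to see what this one is tied to. The saddle point and the minima on both sides were optimised at B3LYP-D3(BJ)/def2-SVP, and each of the other levels is a single point on those geometries. At the saddle point the reacting atoms form a ring of six atoms, in the endo shape, with propyl as the reference group. The level is B3LYP-D3(BJ)/def2-SVP in the gas phase, the energies are given in electronic energy and a barrier is counted from the separated molecules, unless something else is named. How far does the barrier shift at each of the other levels, and in which direction? And what becomes of the reaction energy, including its sign?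

I take the two basis-set changes to start with. With B3LYP-D3(BJ)/def2-SVP as the reference, B3LYP-D3(BJ)/6-31G(d)//B3LYP-D3(BJ)/def2-SVP moves the barrier, counted from the separated molecules, by no more than 0.9 kcal/mol, in electronic energy in the gas phase: the two values count as about the same. With B3LYP-D3(BJ)/def2-SVP as the reference, B3LYP-D3(BJ)/def2-TZVP//B3LYP-D3(BJ)/def2-SVP gives a barrier, counted from the separated molecules, that is 4.0 kcal/mol higher, in electronic energy in the gas phase. The remaining level has another functional as well, and with B3LYP-D3(BJ)/def2-SVP as the reference, ωB97M-V/def2-TZVP//B3LYP-D3(BJ)/def2-SVP gives a barrier, counted from the separated molecules, that is 2.3 kcal/mol higher, in electronic energy in the gas phase.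

Now the barriers themselves, in the same order. The starting point for this comparison is a barrier of 18.1 kcal/mol in electronic energy above the separated molecules at B3LYP-D3(BJ)/def2-SVP in the gas phase. Next the calculation has a barrier of 17.2 kcal/mol in electronic energy above the separated molecules at B3LYP-D3(BJ)/6-31G(d)//B3LYP-D3(BJ)/def2-SVP in the gas phase. Then comes a barrier of 22.1 kcal/mol in electronic energy above the separated molecules at B3LYP-D3(BJ)/def2-TZVP//B3LYP-D3(BJ)/def2-SVP in the gas phase. The fourth value is a barrier of 20.4 kcal/mol in electronic energy above the separated molecules at ωB97M-V/def2-TZVP//B3LYP-D3(BJ)/def2-SVP in the gas phase.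

A synthetic chemist also asks how the bridged product stands against the aldehyde and the diene it was made from. The starting point here is a reaction energy that comes to -4.8 kcal/mol in electronic energy between the separate, relaxed molecules of the two sides at B3LYP-D3(BJ)/def2-SVP in the gas phase. Next stands a reaction energy that comes to -5.4 kcal/mol in electronic energy between the separate, relaxed molecules of the two sides at B3LYP-D3(BJ)/6-31G(d)//B3LYP-D3(BJ)/def2-SVP in the gas phase. Then the calculation has a reaction energy that comes to 1.8 kcal/mol in electronic energy between the separate, relaxed molecules of the two sides at B3LYP-D3(BJ)/def2-TZVP//B3LYP-D3(BJ)/def2-SVP in the gas phase. The fourth value is a reaction energy that comes to -8.5 kcal/mol in electronic energy between the separate, relaxed molecules of the two sides at ωB97M-V/def2-TZVP//B3LYP-D3(BJ)/def2-SVP in the gas phase.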